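Begin with the drawing and look at what sits on the reacting atoms: `CCC(=O)c1ccc(-[c:9]2[n:1][n:2][n:7](C)[n:4]2)cc1>>CCC(=O)c1ccc([C:9]#[N+:4][N-:7]C)cc1.[N:1]#[N:2]`. C9 carries an aryl ring with a ketone group in the para position, and N7 carries a methyl group. C9 is bonded to N1 and N4, and N7 is bonded to N2 and N4, so N4 stands between them in a five-membered ring. As drawn, from left to right, this step is a loss of dinitrogen from a 2,5-disubstituted tetrazole to a nitrile imine. Which bonds must go? C9-N1 breaks and N7-N2 breaks, so N1 and N2 leave as dinitrogen, and C9, N4 and N7 stay on as a chain.

What would you forecast from that alone? The forecaster reasoned that the transition state must pay for the lost aromatic ring and for stretching two bonds at once. It reasoned that this bill comes due before the triple bond of dinitrogen is gained. The forecaster expected the aryl ring on C9 to help by spreading the developing dipole. For the overall step, the forecaster thought that forming dinitrogen should stabilise the products strongly, but that destroying the ring and the high energy of the dipole should offset this. It expected the step to be uphill in electronic energy.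

So how high is the climb? Barriers are counted from the reactant at its lowest located minimum; unless something else is named they are given in electronic energy, in the gas phase, at ωB97M-V/def2-TZVP//B3LYP-D3(BJ)/def2-SVP. The calculation gives a barrier in electronic energy above the reactant at its lowest located minimum at ωB97M-V/def2-TZVP//B3LYP-D3(BJ)/def2-SVP in the gas phase that comes to 52.2 kcal/mol. The blind forecast of 39.0 kcal/mol for the barrier in electronic energy above the reactant at its lowest located minimum at ωB97M-V/def2-TZVP//B3LYP-D3(BJ)/def2-SVP in the gas phase came out 13.2 kcal/mol too low.

From where else can you count? The reactant end of the path is a starting point of its own, and there you read a barrier in electronic energy above the minimum at the reactant end of the path at ωB97M-V/def2-TZVP//B3LYP-D3(BJ)/def2-SVP in the gas phase that comes to 52.2 kcal/mol.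

Now vary the level on the same geometries, and the barrier in electronic energy above the reactant at its lowest located minimum in the gas phase, always with the saddle point and the minima on both sides as optimised at B3LYP-D3(BJ)/def2-SVP, comes to 43.9 kcal/mol at B3LYP-D3(BJ)/def2-SVP, 42.9 kcal/mol at B3LYP-D3(BJ)/6-31G(d), 55.6 kcal/mol at ωB97X-D/def2-SVP, 52.2 kcal/mol at ωB97X-D/def2-TZVP and 52.2 kcal/mol at ωB97M-V/def2-TZVP. What do those shifts come to? Set against B3LYP-D3(BJ)/def2-SVP, B3LYP-D3(BJ)/6-31G(d)//B3LYP-D3(BJ)/def2-SVP moves the barrier, counted from the reactant at its lowest located minimum, by 1.0 kcal/mol, which counts as about the same, both in electronic energy in the gas phase. On the other side, set against B3LYP-D3(BJ)/def2-SVP, ωB97X-D/def2-SVP//B3LYP-D3(BJ)/def2-SVP raises the barrier, counted from the reactant at its lowest located minimum, by 11.7 kcal/mol, both in electronic energy in the gas phase. In the same comparison, set against B3LYP-D3(BJ)/def2-SVP, ωB97X-D/def2-TZVP//B3LYP-D3(BJ)/def2-SVP raises the barrier, counted from the reactant at its lowest located minimum, by 8.3 kcal/mol, both in electronic energy in the gas phase.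

And what about a solvent? Going from the gas phase to a conductor-like polarizable continuum model of toluene at B3LYP-D3(BJ)/def2-SVP, in electronic energy, raises the barrier, counted from the reactant at its lowest located minimum, by 1.9 kcal/mol, and going from the gas phase to the SMD (solvation model based on density) continuum model of toluene at B3LYP-D3(BJ)/def2-SVP, in electronic energy, raises the barrier, counted from the reactant at its lowest located minimum, by 2.8 kcal/mol. With the second solvent, going from the gas phase to a conductor-like polarizable continuum model of acetonitrile at B3LYP-D3(BJ)/def2-SVP, in electronic energy, raises the barrier, counted from the reactant at its lowest located minimum, by 3.3 kcal/mol, and going from the gas phase to the SMD (solvation model based on density) continuum model of acetonitrile at B3LYP-D3(BJ)/def2-SVP, in electronic energy, raises the barrier, counted from the reactant at its lowest located minimum, by 4.5 kcal/mol.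

Where does the step lead? The path ends with a reaction energy in electronic energy between the minima at the two ends of the path at ωB97M-V/def2-TZVP//B3LYP-D3(BJ)/def2-SVP in the gas phase that comes to 28.2 kcal/mol. Its ends also show a reaction energy in electronic energy between the minima at the two ends of the path at B3LYP-D3(BJ)/def2-SVP in the gas phase that comes to 24.9 kcal/mol. The separate molecules show a reaction energy in electronic energy between the separate, relaxed molecules of the two sides at ωB97M-V/def2-TZVP//B3LYP-D3(BJ)/def2-SVP in the gas phase that comes to 30.1 kcal/mol. The blind forecast of 8.0 kcal/mol for the reaction energy in electronic energy between the separate, relaxed molecules of the two sides at ωB97M-V/def2-TZVP//B3LYP-D3(BJ)/def2-SVP in the gas phase came out 22.1 kcal/mol too low.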